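In `COC[S:6]C.N#Cc1ccc([C:2](=[O:5])[O:7][OH:1])cc1>>COC[S@:6](C)=[O:1].N#Cc1ccc([C:2]([OH:5])=[O:7])cc1`, the bonds S6-O1 and H1-O5 have to be made, and the bonds O1-H1 and O1-O7 have to be broken. As drawn, from left to right, this step is an oxidation of a sulfide or thiophene at sulfur by a peracid. The sulfur S6 carries a methyl group and a methoxymethyl group. In the peracid, O1 is the end oxygen of the peroxide chain: it carries H1 and is joined to O7. O7 is joined to C2, which also bears the doubly bound O5 and stands on a benzene ring with a cyano group. O1 passes to S6, and H1 passes to O5. On the carboxyl side, O7-C2 rises to a double bond and C2-O5 drops to a single bond. A saddle point separates the two sides of this drawing. How high is it? To which kind of energy does its height belong, and from which zero is that height counted?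

Energies are given in electronic energy at ωB97M-V/def2-TZVP//B3LYP-D3(BJ)/def2-SVP in the gas phase, unless something else is named, and a barrier is counted from the separated molecules. On this convention the calculation assigns the step a barrier of 14.5 kcal/mol in electronic energy above the separated molecules at ωB97M-V/def2-TZVP//B3LYP-D3(BJ)/def2-SVP in the gas phase. The next kind of energy on the ladder brings a barrier of 14.3 kcal/mol in electronic energy with zero-point energy above the separated molecules at ωB97M-V/def2-TZVP//B3LYP-D3(BJ)/def2-SVP in the gas phase. The enthalpy of activation is the difference in enthalpy between the transition state and the starting point of the count. For this step the enthalpy comes out as a barrier of 14.5 kcal/mol in enthalpy above the separated molecules at ωB97M-V/def2-TZVP//B3LYP-D3(BJ)/def2-SVP in the gas phase. Free energy is the next rung, and here the step has a barrier of 24.8 kcal/mol in free energy (harmonic, 1 atm) above the separated molecules at ωB97M-V/def2-TZVP//B3LYP-D3(BJ)/def2-SVP in the gas phase. The treatment of the low modes is a further choice, and the alternative treatment brings a barrier of 27.1 kcal/mol in free energy (low modes after Grimme, 1 atm) above the separated molecules at ωB97M-V/def2-TZVP//B3LYP-D3(BJ)/def2-SVP in the gas phase. The standard state is the final choice on the ladder. The first of the two treatments then gives a barrier of 22.9 kcal/mol in free energy (harmonic, 1 M) above the separated molecules at ωB97M-V/def2-TZVP//B3LYP-D3(BJ)/def2-SVP in the gas phase, and the second gives a barrier of 25.2 kcal/mol in free energy (low modes after Grimme, 1 M) above the separated molecules at ωB97M-V/def2-TZVP//B3LYP-D3(BJ)/def2-SVP in the gas phase.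

Up to here every barrier has stood on the separated molecules. The count has a second starting point. That zero gives a barrier of 20.2 kcal/mol in electronic energy above the complex of the two partners at ωB97M-V/def2-TZVP//B3LYP-D3(BJ)/def2-SVP in the gas phase. The enthalpy on the same zero comes out as a barrier of 18.7 kcal/mol in enthalpy above the complex of the two partners at ωB97M-V/def2-TZVP//B3LYP-D3(BJ)/def2-SVP in the gas phase. The final rung of the ladder, placed on this zero, comes out as a barrier of 19.1 kcal/mol in free energy (low modes after Grimme, 1 M) above the complex of the two partners at ωB97M-V/def2-TZVP//B3LYP-D3(BJ)/def2-SVP in the gas phase. How far apart do the two zeros lie? Counted from the complex of the two partners the barrier in electronic energy at B3LYP-D3(BJ)/def2-SVP in the gas phase is 10.8 kcal/mol higher than counted from the separated molecules. The depth of the complex is no sharp number here: in a double-zeta basis close partners borrow each other's basis functions, and that lowers both the complex and the transition state by a few kcal/mol against the separated molecules.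

What remains is where the step leads. The step has a reaction energy in electronic energy between the minima at the two ends of the path at ωB97M-V/def2-TZVP//B3LYP-D3(BJ)/def2-SVP in the gas phase that comes to -51.4 kcal/mol. The same path also has a reaction energy in electronic energy between the minima at the two ends of the path at B3LYP-D3(BJ)/def2-SVP in the gas phase that comes to -40.2 kcal/mol.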